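`CC(C)(c1cc(Cl)cc(Cl)c1)[N:2]1[CH2:4][CH2:6][CH:3]([CH2:7]Oc2cc(F)c(C(=O)NS(C)(=O)=O)cc2C2CC2)[CH2:1][CH2:5]1`

The part that moves is the saturated six-membered ring C4-C6-C3-C1-C5-N2, which holds one nitrogen, N2, and five carbons. The whole molecule is this: `CC(C)(c1cc(Cl)cc(Cl)c1)[N:2]1[CH2:4][CH2:6][CH:3]([CH2:7]Oc2cc(F)c(C(=O)NS(C)(=O)=O)cc2C2CC2)[CH2:1][CH2:5]1`. N2 carries a tertiary carbon bearing two methyl groups and a phenyl ring with two chlorines, and C3 carries C7, a methylene joined through oxygen to a second aryl ring that holds fluorine, a cyclopropyl group and an acyl sulfonamide. No bond forms or breaks: this is a piperidine ring moving out of its chair. The ring is joined to the rest of the molecule only at N2 and at C3. Both energies and geometries come from OrbMol v2, a neural network potential.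

The forecaster began from the familiar profile of a saturated six-membered ring with one nitrogen, a climb from the chair over a half-chair-like barrier to a twist-boat. It reasoned that replacing a carbon with nitrogen eased the torsional costs slightly, as N2 carried one substituent and a lone pair in place of two substituents and its bonds to C4 and C5 had softer torsions. The bulky tertiary benzylic group on N2 was taken as the main perturbation: though equatorial in the chair, its two methyls and aryl ring still pressed against the hydrogens on C4 and C5, and N2 was judged probably flattened by the crowding. A flatter nitrogen already resembled part of a half-chair, so leaving the chair was thought a little cheaper, and the twist form was credited with relieving some of the strain, which pulled both energies down modestly. The ether arm at C7 lay far from N2 and could stay pseudo-equatorial in a twist form, so it was allowed only a trifling addition. The distant aryl ring and acyl sulfonamide were treated as spectators, apart from small noise if the molecule folded in the gas phase. The forecaster therefore committed to a barrier slightly below that of the parent ring and an end point lying above the start.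

The ring sets out as a chair and finishes as a boat-like form. The chair is the one in which C7 on C3 is equatorial. The scale is gas-phase electronic energy, from the starting minimum. The path begins with a climb of 9.4 kcal/mol to the saddle point. The path began from a single starting conformer. The end lies 4.1 kcal/mol above the start. The profile also holds 5.3 kcal/mol for the reverse step. The geometry along the path is followed by a reading of the ring as a whole and a reading of N2 with its neighbours, C4, C5 and the tertiary carbon. The ring's puckering amplitude moves from 0.59 Å through 0.61 Å at the top of the barrier to 0.76 Å. The sum of the three bond angles at N2 reads 340° at the top of the barrier, against about 345° in the chair and about 345° in the boat-like form. The potential was fitted to ωB97M-V in def2-TZVPD. Turning to the forecast, on the barrier the forecaster said 9.5 kcal/mol, which is 0.1 kcal/mol too high. On end minus start the forecaster named 4.5 kcal/mol, which is 0.4 kcal/mol too high. The inverted chair lies beyond this step and was left out.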